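Notes on one ring opening, for later. Two paths leave the same starting structure, a cyclobutenone, and they end at two geometries of one alkene. One drawing of the reactant is `C[C:4]1=[C:1](C)[C@@H:5](C2CC2)[C:2]1=O`, and the other is `C[C:4]1=[C:1](C)[C@H:5](C2CC2)[C:2]1=O`. Reading the labels: C4, C1, C5 and C2 make up a ring of four carbons. C4 and C1 each carry a methyl group and share the ring double bond. C5 carries one hydrogen and the cyclopropyl group, and C2 is the carbonyl carbon. The two drawings are mirror images at C5, with the same connectivity throughout. The hand drawn is arbitrary, as either enantiomer can take either path.

Now the two reactions as drawn. The Z-alkene path is `C[C:4]1=[C:1](C)[C@@H:5](C2CC2)[C:2]1=O>>C[C:4](/[C:1](C)=[CH:5]\C1CC1)=[C:2]=O`, and the E-alkene path is `C[C:4]1=[C:1](C)[C@H:5](C2CC2)[C:2]1=O>>C[C:4](/[C:1](C)=[CH:5]/C1CC1)=[C:2]=O`. Both make the same drawn changes. C2-C5 breaks, and the ring is gone with it. C2-C4 rises to a double bond, C1-C5 rises to a double bond, and C4-C1 drops to a single bond. Each product is a ketene with C2 as its central carbon, bonded to oxygen on one side and to C4 on the other.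

The list of bonds gives no fork, then. The fork lies in the name of the path, which comes from the new C1-C5 double bond. In the Z-alkene product, `C[C:4](=[C:2]=O)/[C:1](C)=[CH:5]\C1CC1`, the cyclopropyl group and C4 stand on the same side of that double bond. In the E-alkene product, `CC(=C=O)/C(C)=C/C1CC1`, they stand on opposite sides.

What is open? Where on each path does the transition state stand? How far has the breaking bond gone at each saddle point? How high is each barrier, and what gap lies between them? What does each ketene come to relative to its reactant?

Start at the saddle points, with one convention for the bond changes: the bond orders are of Wiberg's kind, in the IAO basis, at B3LYP-D3(BJ)/def2-SVP. On position along the path, the transition state is central in both paths. For the breaking bond, the two paths are about the same in the C2-C5 distance and the share of its change in bond order that C2-C5 has made, all at the transition state.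

Now the heights. The convention for every energy in these notes: the setting, unless another is named: electronic energy, ωB97M-V/def2-TZVP//B3LYP-D3(BJ)/def2-SVP, the gas phase, with a barrier measured from the reactant at its lowest located minimum. Setting the two saddle points side by side, going from the E-alkene path to the Z-alkene path raises the barrier in electronic energy above the reactant at its lowest located minimum at ωB97M-V/def2-TZVP//B3LYP-D3(BJ)/def2-SVP in the gas phase by 4.1 kcal/mol, from 30.5 kcal/mol to 34.6 kcal/mol. The verdict between the two: the E-alkene path is favoured over the Z-alkene path, of the paths computed.

Then the far end of each path, the two ketenes. For these, the reaction energy in electronic energy between the reactant and the product, each at its lowest located minimum at ωB97M-V/def2-TZVP//B3LYP-D3(BJ)/def2-SVP in the gas phase on the E-alkene path, 5.2 kcal/mol, is lower than that on the Z-alkene path, 6.6 kcal/mol.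

One item remains, the barriers at the level that supplied the geometries: the barrier in electronic energy above the reactant at its lowest located minimum at B3LYP-D3(BJ)/def2-SVP in the gas phase on the E-alkene path, 27.1 kcal/mol, is lower than that on the Z-alkene path, 31.5 kcal/mol.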